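`FC(F)(F)/[CH:2]=[CH:7]/[O:1][CH2:9][C:6]#[CH:5]>>FC(F)(F)[C@H:2]([CH:5]=[C:6]=[CH2:9])[CH:7]=[O:1]`

`CCOC(=O)/[CH:2]=[CH:7]/[O:1][CH2:9][C:6]#[CH:5]>>CCOC(=O)[C@H:2]([CH:5]=[C:6]=[CH2:9])[CH:7]=[O:1]`

As drawn, from left to right, either reaction is a propargyl Claisen-type [3,3]-sigmatropic rearrangement to an allene.

The same chain of atoms runs through both reactants. A double bond joins C2 and C7, O1 links C7 to the methylene carbon C9, and C9 carries an alkyne whose triple bond joins C6 to the terminal carbon C5. Each reactant is a propargyl vinyl ether. In both reactions the new bond C2-C5 forms and the bond O1-C9 breaks, which joins the two ends of the chain and detaches the oxygen from the methylene carbon. Along the same chain, C7-O1 rises to a double bond, C2-C7 drops to a single bond, C9-C6 rises to a double bond, and the triple bond C6-C5 becomes a double bond. The one group that differs stands on C2: the trifluoromethyl member carries a trifluoromethyl group there, and the ethoxycarbonyl member carries an ethoxycarbonyl group, attached through its carbonyl carbon. C2 is a reacting atom, so the changed group sits directly on an atom that gains a bond. Each product is an aldehyde with a terminal allene, C5, C6 and C9, on C2, which is now a stereocentre bearing the changed group and one hydrogen.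

The energies in both media rest on the geometries optimised in the gas phase; the barriers are given in electronic energy, all of them at B3LYP-D3(BJ)/def2-SVP; the two barriers have the same kind of zero: the reactant at its lowest located minimum; gaps of 1.0 kcal/mol or less are left uncalled.

The trifluoromethyl member's barrier stands at 28.1 kcal/mol and the ethoxycarbonyl member's at 30.2 kcal/mol in the gas phase; between the two lies a gap of 2.1 kcal/mol, the trifluoromethyl member being the lower.

In a conductor-like polarizable continuum model of acetonitrile, the trifluoromethyl member has a barrier of 29.4 kcal/mol and the ethoxycarbonyl member one of 30.6 kcal/mol: the two lie 1.2 kcal/mol apart, and the trifluoromethyl member has the lower barrier.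

Going from the gas phase to the conductor-like model of acetonitrile, the barrier of the trifluoromethyl member moves by +1.3 kcal/mol, that of the ethoxycarbonyl member by +0.4 kcal/mol; taken as the ethoxycarbonyl member's barrier less the trifluoromethyl member's, the gap is +2.1 kcal/mol in the gas phase and +1.2 kcal/mol in the conductor-like model of acetonitrile, a move of 0.9 kcal/mol.

Among 79 counted pairs that 54 reactions of the class form, a single barrier moves by a median of 0.5 kcal/mol, the gap of a pair by a median of 0.4 kcal/mol, signs left aside; eight of ten gaps stay within 0.7 kcal/mol; 64 of the pairs have a gap that is called in the gas phase: in the conductor-like model of acetonitrile the order is kept in 62 of these, turned round in none and too close to call in 2; this pair is among those counted.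

If a further pair of this class is in question, carry the gap over from the gas phase to the conductor-like model of acetonitrile unchanged and allow 0.7 kcal/mol, which covers eight cases of ten; a barrier by itself moves by 0.5 kcal/mol in the median, more than a gap (0.4 kcal/mol) but less than twice as far; how true the continuum model is lies outside these numbers.

For this pair the gap's move is 0.9 kcal/mol: beyond the 0.7 kcal/mol that covers eight cases of ten; the order of the two holds, with the trifluoromethyl member the lower in the gas phase as in the conductor-like model of acetonitrile.

How often such an estimate holds was counted on some computed cases of the class; for further cases it may hold less often.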